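`C[SiH:9](C)[C:6](c1cccc(C#N)c1)=[O:3]`

Notes for later: one step, several levels. Silicon carries two methyl groups and one hydrogen, and it is bonded straight to the carbonyl carbon C6. That same carbon holds a benzene ring with a cyano group in the meta position, and its double bond goes to O3. So the atom on silicon's doorstep is C6, and O3 stands one bond further along.

The reaction as drawn: `C[SiH:9](C)[C:6](c1cccc(C#N)c1)=[O:3]>>C[SiH:9](C)[O:3][C:6]c1cccc(C#N)c1`.

The step drawn here, read from left to right, is a 1,2-shift of silicon from carbon to oxygen in an acylsilane.

Reading across the arrow, Si9-O3 forms, Si9-C6 breaks, and C6-O3 drops to a single bond. On the right, silicon is attached to O3, O3 to C6, and C6 carries two bonds, one to O3 and one to the ring. The two methyl groups and the hydrogen stay on Si9 on both sides. The ring and its cyano group hold no reacting atom.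

The saddle point and the minima on both sides were optimised at B3LYP-D3(BJ)/def2-SVP, in gas phase. Every other level here is a single point on those structures. So the open questions are plain. How high is the barrier at the level of the geometry? What does each of the other levels give for it? How far apart do the levels stand, and in which direction?

One convention to keep in mind for everything below: barriers are counted from the reactant at its lowest located minimum; unless something else is named they are given in electronic energy, in the gas phase, at B3LYP-D3(BJ)/def2-SVP. Getting silicon across from C6 to O3 costs a barrier in electronic energy above the reactant at its lowest located minimum at B3LYP-D3(BJ)/def2-SVP in the gas phase that comes to 36.8 kcal/mol.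

Now the single points. The first one brings a barrier in electronic energy above the reactant at its lowest located minimum at M06-2X/6-31G(d)//B3LYP-D3(BJ)/def2-SVP in the gas phase that comes to 32.3 kcal/mol. The next one, on to a different name of method, yields a barrier in electronic energy above the reactant at its lowest located minimum at ωB97X-D/def2-SVP//B3LYP-D3(BJ)/def2-SVP in the gas phase that comes to 36.6 kcal/mol. Its partner with the other basis set gives a barrier in electronic energy above the reactant at its lowest located minimum at ωB97X-D/6-311+G(d,p)//B3LYP-D3(BJ)/def2-SVP in the gas phase that comes to 36.5 kcal/mol.

Then the other end of the path, where C6 is left with its two bonds. How far does the product lie from the reactant? The calculation ends the step with a reaction energy in electronic energy between the reactant and the product, each at its lowest located minimum at B3LYP-D3(BJ)/def2-SVP in the gas phase that comes to 30.5 kcal/mol. The first single point returns a reaction energy in electronic energy between the reactant and the product, each at its lowest located minimum at M06-2X/6-31G(d)//B3LYP-D3(BJ)/def2-SVP in the gas phase that comes to 26.9 kcal/mol. Next stands a reaction energy in electronic energy between the reactant and the product, each at its lowest located minimum at ωB97X-D/def2-SVP//B3LYP-D3(BJ)/def2-SVP in the gas phase that comes to 31.0 kcal/mol. The remaining single point closes the set with a reaction energy in electronic energy between the reactant and the product, each at its lowest located minimum at ωB97X-D/6-311+G(d,p)//B3LYP-D3(BJ)/def2-SVP in the gas phase that comes to 29.6 kcal/mol.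

Back to the barrier, for the shifts, taken in the same order of levels as before. Set against B3LYP-D3(BJ)/def2-SVP, M06-2X/6-31G(d)//B3LYP-D3(BJ)/def2-SVP lowers the barrier, counted from the reactant at its lowest located minimum, by 4.5 kcal/mol, both in electronic energy in the gas phase. Next, set against B3LYP-D3(BJ)/def2-SVP, ωB97X-D/def2-SVP//B3LYP-D3(BJ)/def2-SVP moves the barrier, counted from the reactant at its lowest located minimum, by 0.2 kcal/mol, which counts as about the same, both in electronic energy in the gas phase. Then, set against B3LYP-D3(BJ)/def2-SVP, ωB97X-D/6-311+G(d,p)//B3LYP-D3(BJ)/def2-SVP moves the barrier, counted from the reactant at its lowest located minimum, by 0.3 kcal/mol, which counts as about the same, both in electronic energy in the gas phase.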